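`CN(C)C(=O)[C:4]1=[CH:1][CH:3]=[CH:7][CH2:13][CH2:12]1.[CH:9]#[CH:6]`

As a bench chemist, I start with the drawing. The ring is six-membered and carries a dimethylamide group on C4. C4 and C1 share one double bond, and C3 and C7 share the other. C12 and C13 are the two saturated ring carbons, and each gives up a hydrogen. C12 stands right next to the carbon with the amide group, while C13 sits between C12 and C7. The partner is the bare alkyne, C9 and C6, with one hydrogen on each carbon and no group on either end. Drawn out, the reaction is `CN(C)C(=O)[C:4]1=[CH:1][CH:3]=[CH:7][CH2:13][CH2:12]1.[CH:9]#[CH:6]>>CN(C)C(=O)[c:4]1[cH:1][cH:3][cH:7][cH:13][cH:12]1.[CH2:9]=[CH2:6]`. As drawn, from left to right, this step is a transfer of two hydrogens from a cyclohexadiene to an alkyne, drawn as one step. H13-C13 and C12-H12 break, while H13-C9 and H12-C6 form.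

How high is the climb to the saddle point, and how does the quoted figure depend on the kind of energy and on the starting point of the count? To fix the footing: unless something else is named, an energy here is an electronic energy at ωB97M-V/def2-TZVP on geometries from B3LYP-D3(BJ)/def2-SVP in the gas phase and a barrier is counted from the separated molecules. The calculation places the step at a 32.0 kcal/mol barrier at ωB97M-V/def2-TZVP//B3LYP-D3(BJ)/def2-SVP in the gas phase, in electronic energy, above the separated molecules. Now to the other kinds of energy, one at a time. Zero-point energy comes in with a 29.5 kcal/mol barrier at ωB97M-V/def2-TZVP//B3LYP-D3(BJ)/def2-SVP in the gas phase, in electronic energy with zero-point energy, above the separated molecules. Enthalpy comes next, with a 28.5 kcal/mol barrier at ωB97M-V/def2-TZVP//B3LYP-D3(BJ)/def2-SVP in the gas phase, in enthalpy, above the separated molecules. Free energy brings a 39.6 kcal/mol barrier at ωB97M-V/def2-TZVP//B3LYP-D3(BJ)/def2-SVP in the gas phase, in free energy (harmonic, 1 atm), above the separated molecules. The treatment of low modes gives a 39.8 kcal/mol barrier at ωB97M-V/def2-TZVP//B3LYP-D3(BJ)/def2-SVP in the gas phase, in free energy (low modes after Grimme, 1 atm), above the separated molecules.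

A standard state is the agreed concentration of each dissolved species at which its free energy is quoted. On the molar footing, the step shows a 37.7 kcal/mol barrier at ωB97M-V/def2-TZVP//B3LYP-D3(BJ)/def2-SVP in the gas phase, in free energy (harmonic, 1 M), above the separated molecules. With the low-mode treatment on that footing, the figure is a 37.9 kcal/mol barrier at ωB97M-V/def2-TZVP//B3LYP-D3(BJ)/def2-SVP in the gas phase, in free energy (low modes after Grimme, 1 M), above the separated molecules.

From where should the count begin? On a second count, the step has a 37.7 kcal/mol barrier at ωB97M-V/def2-TZVP//B3LYP-D3(BJ)/def2-SVP in the gas phase, in electronic energy, above the complex of the two partners. The free energy from the same complex gives a 36.4 kcal/mol barrier at ωB97M-V/def2-TZVP//B3LYP-D3(BJ)/def2-SVP in the gas phase, in free energy (harmonic, 1 atm), above the complex of the two partners. Counted from the complex of the two partners the barrier in electronic energy at B3LYP-D3(BJ)/def2-SVP in the gas phase is 8.2 kcal/mol higher than counted from the separated molecules. The depth of the complex is no sharp number here: in a double-zeta basis close partners borrow each other's basis functions, and that lowers both the complex and the transition state by a few kcal/mol against the separated molecules.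

Where does the step lead? The path has a reaction energy of -51.7 kcal/mol at B3LYP-D3(BJ)/def2-SVP in the gas phase, in electronic energy, between the minima at the two ends of the path. The calculation also gives a reaction energy of -47.7 kcal/mol at ωB97M-V/def2-TZVP//B3LYP-D3(BJ)/def2-SVP in the gas phase, in electronic energy, between the minima at the two ends of the path.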